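`Br[c:4]1[cH:7][cH:1]o[cH:6]1.CC/[CH:2]=[CH:3]/C=O`

Two new carbon-carbon bonds have to be made: C1-C3 forms and C6-C2 forms. C1 and C6 are the two ring carbons next to the oxygen in `Br[c:4]1[cH:7][cH:1]o[cH:6]1`, a ring of five atoms as drawn, with bromine on C4. C2 and C3 are the two alkene carbons of `CC/[CH:2]=[CH:3]/C=O`; C2 carries the ethyl group and C3 carries the aldehyde group. Nothing is broken outright. Within the bromofuran, C1-C7 drops to a single bond and C4-C6 drops to a single bond, while C7-C4 rises to a double bond. In the enal, C3-C2 drops to a single bond. The product `CC[C@H:2]1[C@H:6]2O[C@H:1]([CH:7]=[C:4]2Br)[C@@H:3]1C=O` keeps the oxygen as a bridge between C1 and C6.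

At the saddle point the reacting atoms form a ring of six atoms, in the endo arrangement, with the enal s-cis. This saddle point and the minima on both sides were optimised at B3LYP-D3(BJ)/def2-SVP in the gas phase. Every other level enters as a single point on those structures.

How high is the barrier, and how does its value depend on the level that is named with it? A convention is needed at this point: energies are given in electronic energy at B3LYP-D3(BJ)/def2-SVP in the gas phase, unless something else is named, and a barrier is counted from the separated molecules.

The shifts are taken from the level of the geometries. For the level that shares the name of its functional, set against B3LYP-D3(BJ)/def2-SVP, B3LYP/6-31G(d)//B3LYP-D3(BJ)/def2-SVP raises the barrier, counted from the separated molecules, by 9.7 kcal/mol, both in electronic energy in the gas phase (this shift includes the effect of dropping the dispersion correction). For the level that shares its basis set, set against B3LYP-D3(BJ)/def2-SVP, ωB97X-D/def2-SVP//B3LYP-D3(BJ)/def2-SVP raises the barrier, counted from the separated molecules, by 3.0 kcal/mol, both in electronic energy in the gas phase.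

The barriers themselves stand in the same order. At the level of the optimisation the calculation finds a barrier of 14.3 kcal/mol in electronic energy above the separated molecules at B3LYP-D3(BJ)/def2-SVP in the gas phase. The single points on these structures yield a barrier of 24.0 kcal/mol in electronic energy above the separated molecules at B3LYP/6-31G(d)//B3LYP-D3(BJ)/def2-SVP in the gas phase. Next comes a barrier of 17.4 kcal/mol in electronic energy above the separated molecules at ωB97X-D/def2-SVP//B3LYP-D3(BJ)/def2-SVP in the gas phase.

What does the cycloadduct return relative to the two starting molecules? The product side is reached with a -8.1 kcal/mol reaction energy in electronic energy between the separate, relaxed molecules of the two sides at B3LYP-D3(BJ)/def2-SVP in the gas phase. The second level assigns to the step a -0.5 kcal/mol reaction energy in electronic energy between the separate, relaxed molecules of the two sides at B3LYP/6-31G(d)//B3LYP-D3(BJ)/def2-SVP in the gas phase. The third level assigns a -14.4 kcal/mol reaction energy in electronic energy between the separate, relaxed molecules of the two sides at ωB97X-D/def2-SVP//B3LYP-D3(BJ)/def2-SVP in the gas phase.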